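`[OH:8][CH3:9].N[C:5]#[CH:3]`

Note to self on the ring in which the bonds change: at the saddle point the reacting atoms C9, H9, C5, C3, H8 and O8 form a ring of six atoms. The partners are `[OH:8][CH3:9]` and `N[C:5]#[CH:3]`, and the products are `[O:8]=[CH2:9]` and `N[CH:5]=[CH2:3]`.

Reading the drawn structures: C9-H9 breaks and H9-C5 forms, which puts one hydrogen on the carbon that bears the amino group. O8-H8 breaks and H8-C3 forms, which puts the other hydrogen on the terminal carbon. C9-O8 rises to a double bond. The triple bond C5-C3 ends as a double bond in the drawn product. Net result: two hydrogens are handed across from one molecule to the other in the same step.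

The saddle point and the minima on both sides were optimised at B3LYP-D3(BJ)/def2-SVP; every other level here is a single point on those structures.

Questions to keep open while reading on. How high is the barrier at the geometry's own level? What do the other two levels give for the same step? Which way does each shift go, and by how much?

Convention before any energy: energies are given in electronic energy at B3LYP-D3(BJ)/def2-SVP in the gas phase, unless something else is named, and a barrier is counted from the separated molecules.

For the barriers, keeping the structures of the saddle point and of the minima on both sides as B3LYP-D3(BJ)/def2-SVP gave them, the barrier in electronic energy above the separated molecules in the gas phase is 24.2 kcal/mol at B3LYP-D3(BJ)/def2-SVP, 27.6 kcal/mol at B3LYP/def2-SVP and 37.2 kcal/mol at M06-2X/def2-TZVP.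

Reaction energies next, same order of levels. The geometry's own level yields a -29.2 kcal/mol reaction energy in electronic energy between the separate, relaxed molecules of the two sides at B3LYP-D3(BJ)/def2-SVP in the gas phase. Next comes a -28.6 kcal/mol reaction energy in electronic energy between the separate, relaxed molecules of the two sides at B3LYP/def2-SVP//B3LYP-D3(BJ)/def2-SVP in the gas phase. The third value is a -22.3 kcal/mol reaction energy in electronic energy between the separate, relaxed molecules of the two sides at M06-2X/def2-TZVP//B3LYP-D3(BJ)/def2-SVP in the gas phase.

Now the shifts in the barrier. Set against B3LYP-D3(BJ)/def2-SVP, B3LYP/def2-SVP//B3LYP-D3(BJ)/def2-SVP raises the barrier, counted from the separated molecules, by 3.4 kcal/mol, both in electronic energy in the gas phase. Set against B3LYP-D3(BJ)/def2-SVP, M06-2X/def2-TZVP//B3LYP-D3(BJ)/def2-SVP raises the barrier, counted from the separated molecules, by 13.0 kcal/mol, both in electronic energy in the gas phase.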